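`Clc1ccc(/[CH:8]=[S+:1]/[O-:6])cc1.C[C:2]#[CH:7]>>C[C:2]1=[CH:7][C@H:8](c2ccc(Cl)cc2)[S:1][O:6]1`

`Clc1ccc(/[CH:8]=[S+:1]/[O-:6])cc1.OC[C:2]#[CH:7]>>OC[C:2]1=[CH:7][C@H:8](c2ccc(Cl)cc2)[S:1][O:6]1`

The two reactions drawn here belong to one class: read from left to right, each is a 1,3-dipolar cycloaddition of a sulfine (a thiocarbonyl oxide) to an alkyne.

The single change between the two structures is the group on C2 of the alkyne: the methyl member carries a methyl group there, the hydroxymethyl member a hydroxymethyl group. That group stands directly on a reacting atom: C2 is one of the two alkyne carbons that take a new bond. The hydroxyl oxygen of the hydroxymethyl group is bonded to the carbon attached to C2. The other alkyne carbon, C7, is the terminal one and bears a hydrogen, and a triple bond joins C2 and C7. The sulfine is the same in both members: C8 bears a hydrogen and a para-chlorophenyl ring and is doubly bonded to S1, which carries a formal positive charge, while O6 on S1 carries a formal negative charge. Two bonds form in each reaction: C8-C7 forms at the carbon end of the chain C8, S1, O6, and O6-C2 forms at its oxygen end. No bond breaks as drawn. C8-S1 drops to a single bond, and C7-C2 drops to a double bond. Each product is a neutral ring of five atoms, S1, O6, C2, C7 and C8, with sulfur bonded to oxygen. C8 is a stereocentre bearing the aryl ring, and C2 bears the methyl group in one product and the hydroxymethyl group in the other.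

Either member's barrier starts from the separated molecules; no structure is optimised anew for the other kind of energy: geometries and harmonic frequencies are those of B3LYP-D3(BJ)/def2-SVP; the level and the medium stay the same throughout: B3LYP-D3(BJ)/def2-SVP, in the gas phase; gaps of 1.0 kcal/mol or less are left uncalled; the free energies are for 298.15 K, each molecule taken as an ideal gas at 1 atm; two freely moving molecules have become one body at the saddle point, which trades translation and rotation for vibration, and the free energy counts this trade where the electronic energy does not.

In electronic energy, the methyl member has a barrier of 9.6 kcal/mol and the hydroxymethyl member one of 2.4 kcal/mol; the gap is 7.2 kcal/mol, and the lower barrier is the hydroxymethyl member's.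

In free energy the barrier is 22.6 kcal/mol for the methyl member and 17.0 kcal/mol for the hydroxymethyl member; the hydroxymethyl member's is the lower by 5.6 kcal/mol.

Going from electronic energy to free energy, the barrier of the methyl member moves by +13.0 kcal/mol, that of the hydroxymethyl member by +14.6 kcal/mol; the gap, the hydroxymethyl member's barrier less the methyl member's, goes from -7.2 kcal/mol to -5.6 kcal/mol: a move of 1.6 kcal/mol.

Taking the counted pairs of the class together, 562 pairs of 457 reactions, the sizes of the moves have these medians: 13.5 kcal/mol for a barrier, 0.4 kcal/mol for a gap; for eight of ten gaps the move is 0.7 kcal/mol or less; the order that is called in electronic energy, in 276 pairs, stands in free energy in 221, is turned round in none and is too close to call in 55; this pair is among those counted.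

With a further pair of the class in view, the gap in electronic energy stands for the gap in free energy, give or take 0.7 kcal/mol in eight cases of ten; a barrier by itself moves by 13.5 kcal/mol in the median, at least twice as far as a gap (0.4 kcal/mol); these numbers are on the change of the kind of energy alone, not on how true the harmonic treatment is.

The gap of this pair moves by 1.6 kcal/mol, which lies beyond the 0.7 kcal/mol that covers eight cases of ten; the pair's order holds: the hydroxymethyl member has the lower barrier in electronic energy and in free energy.

How often such an estimate holds was counted on some computed cases of the class; for further cases it may hold less often.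

A basis as small as def2-SVP describes oxidised sulfur poorly. Outside that comparison, on the same geometries, the more reliable ωB97M-V/def2-TZVP gives electronic barriers of 18.3 kcal/mol for the methyl member and 13.4 kcal/mol for the hydroxymethyl member.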